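Bonds to make and break, read off the drawing `[CH3:9][OH:1].FC(F)(F)[C:7](c1ccccc1Cl)=[O:5]>>[CH2:9]=[O:1].FC(F)(F)[C@H:7](c1ccccc1Cl)[OH:5]`: H9-C7 and H1-O5 form, H9-C9 and O1-H1 break. As drawn, from left to right, this step is an uncatalysed transfer of two hydrogens from an alcohol to a carbonyl group.

The alcohol is methanol, `[CH3:9][OH:1]`. C9 bears three hydrogens, H9 being one of them, plus O1, and O1 bears H1. Nothing else is attached, and the molecule has no ring.

The carbonyl partner is the ketone `[O:5]=[C:7](c1ccccc1Cl)C(F)(F)F`. Its carbonyl carbon C7 is double-bonded to O5 and carries two carbon substituents: a trifluoromethyl group and a benzene ring. That ring has six carbons, and a chlorine is bonded to the ring carbon next to the one attached to C7, the ortho position. O5 has no hydrogen in the ketone and is bonded to C7 alone.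

Each hydrogen changes partner between atoms of one element: H9 is carbon-bound on both sides of the arrow, H1 oxygen-bound on both sides. C9-O1 rises to a double bond, and C7-O5 drops to a single bond. No carbon-carbon bond forms or breaks, and the trifluoromethyl group, the ring and its chlorine stay as drawn.

On the product side stand formaldehyde, `[CH2:9]=[O:1]`, and the secondary alcohol `[OH:5][C@@H:7](c1ccccc1Cl)C(F)(F)F`. New in the alcohol: C7 bears the former H9, O5 bears the former H1, and C7 is a stereocentre with four different substituents, drawn as one configuration. C9 in formaldehyde keeps its two remaining hydrogens.

Counted from the separated molecules: electronic energies, gas phase, geometries from B3LYP-D3(BJ)/def2-SVP throughout. The barrier of this step: 21.7 kcal/mol at B3LYP/def2-SVP; 16.4 kcal/mol at B3LYP-D3(BJ)/def2-SVP; the move, -5.3 kcal/mol. That move has a median of -4.9 kcal/mol in its class (123 steps computed alike) and runs from -6.3 kcal/mol to -3.9 kcal/mol in eight of ten: this step lies inside that span. What to allow for on a next step of this class computed alike: 1.4 kcal/mol around the barrier at B3LYP/def2-SVP with the class's median added, as in eight of ten or more of these steps. This step's own sum, 16.8 kcal/mol, misses its barrier at B3LYP-D3(BJ)/def2-SVP by 0.4 kcal/mol: within the allowance; without the median added the miss is 5.3 kcal/mol; this step is one of the 123 steps counted. With the geometries unchanged, a better level, ωB97M-V/def2-TZVP, gives this step a barrier of 25.9 kcal/mol.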